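Which bonds between the labelled atoms have to be made, and which broken, in `COC(=O)[C@:3]12C[C@H](C(N)=O)[C@H:9]([CH:2]=[CH:8]1)[O:5][C:7]2=O>>COC(=O)[C:3]1=[CH:8][CH:2]=[CH:9][C@@H](C(N)=O)C1.O=[C:7]=[O:5]`?

The step drawn here, read from left to right, is a retro-Diels-Alder loss of carbon dioxide from the bicyclic adduct of a 2-pyrone and an alkene.

Two bonds break, C3-C7 and C9-O5, and no two atoms that start apart end up joined. The other changes lie in bonds already present: C3-C8 rises to a double bond, C2-C9 rises to a double bond, O5-C7 rises to a double bond, and C8-C2 drops to a single bond.

What is the reactant? The molecule `COC(=O)[C@:3]12[CH:8]=[CH:2][C@H:9]([O:5][C:7]1=O)[C@@H](C(N)=O)C2` is a bridged bicycle with C3 and C9 as its bridgeheads. Three bridges of two atoms each link them: C8 and C2, joined by a double bond; C7 and O5, a lactone unit in which C7 also bears a carbonyl oxygen; and a methylene carbon bonded to C3 with a methine carbon bonded to C9.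

What sits at the reacting atoms? C3 carries a methyl ester group as its fourth substituent. C9, C2 and C8 each carry one hydrogen. The methine carbon next to C9 bears a carboxamide group.

What do the two fragments consist of? The small one, `O=[C:7]=[O:5]`, is made of C7, O5 and the carbonyl oxygen of C7. The large one, `COC(=O)[C:3]1=[CH:8][CH:2]=[CH:9][C@@H](C(N)=O)C1`, has a ring of six atoms: C3, C8, C2, C9 and the methine and methylene carbons.

The level is B3LYP-D3(BJ)/def2-SVP throughout, and the kind of energy is electronic; as its zero a barrier has the reactant at its lowest located minimum; every structure stays as optimised in the gas phase; a solvent model changes the energy alone.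

This step has a barrier of 29.1 kcal/mol in the gas phase and one of 28.0 kcal/mol in a conductor-like polarizable continuum model of toluene, and the shift is -1.1 kcal/mol.

Among the steps counted for the class, 400 in all, the shift of the barrier has -0.9 kcal/mol as its median and -1.2 kcal/mol to -0.3 kcal/mol as the span of eight in ten; this step is one of the counted; it lies within that span.

With a further step of the class in view, to get the barrier in the conductor-like model of toluene, take 0.9 kcal/mol off the one in the gas phase, plus or minus 0.6 kcal/mol, the farthest that the span runs from its median; the margin speaks of the shift alone and leaves open whether the continuum model is right; the margin of this class is larger than half of its median shift (0.6 kcal/mol against 0.9 kcal/mol): in eight of ten counted steps the barrier shifts the same way, by -1.2 kcal/mol at one end and -0.3 kcal/mol at the other.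

Carried out on this step, the rule gives 29.1 kcal/mol less 0.9 kcal/mol, that is 28.2 kcal/mol, and the calculation in the conductor-like model of toluene has 28.0 kcal/mol; the gap, 0.2 kcal/mol, lies inside the margin; had nothing been taken off, 1.1 kcal/mol would lie between the two. With the geometries unchanged, a better level, ωB97M-V/def2-TZVP, gives this step a gas-phase barrier of 36.7 kcal/mol.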